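Let us put the step on the board: `C[C:6]([CH:7]=[CH2:3])=[CH2:5].C/[N:9]=[CH:1]/C1CC1>>C[C:6]1=[CH:7][CH2:3][C@H:1](C2CC2)[N:9](C)[CH2:5]1`. The forecaster thought that C1 would be the electrophilic end of the carbon-nitrogen double bond. As drawn, from left to right, this step is a hetero-Diels-Alder reaction of a diene with a heterodienophile. Partner A is `[CH2:3]=[CH:7][C:6](=[CH2:5])C`, which bears C3, C5, C6 and C7, and partner B is `C/[N:9]=[CH:1]/C1CC1`, which bears C1 and N9.

We read the drawing slowly before we go on. Partner A carries a methyl group on C6. Partner B carries a methyl group on N9 and a cyclopropyl ring on C1. The new bonds are C3-C1 and C5-N9, and they close a ring of six atoms in the product. In the same drawing C1-N9 drops to a single bond, C3-C7 and C6-C5 each drop to a single bond, and C7-C6 rises to a double bond.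

Back to the bonds that close. The forecaster reasoned that the methyl group of partner A would push density toward its terminal carbons. It reasoned that C3-C1 should lead and should be the shorter of the two forming bonds. The forecaster expected the lone pair on N9 to repel the approaching C5. In the forecaster's view C5-N9 would close later.

Then the climb. The forecaster thought that the groups on partner B would do nothing to lower its acceptor orbital. It thought that the methyl group of partner A would activate the diene only weakly. The forecaster expected a sluggish step between neutral partners. It reasoned that the loss of independent translation and rotation would add an entropic cost on top.

Then the look of the saddle point. The forecaster pictured forming bonds still stretched past a normal single bond. It reasoned that the termini of partner A would have begun to pyramidalize. The forecaster concluded that the transition state should be central.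

Now we turn to the calculation, and to the geometry of its saddle point. The optimised structure has C3-C1 measuring 2.52 Å at the transition state. The forecast of 2.15 Å for C3-C1 was 0.37 Å too short. At the nitrogen end of the ring we write down C5-N9 measuring 1.86 Å. The forecast of 2.35 Å for C5-N9 was 0.49 Å too long. For scale, we set beside these C3-C1 measuring 1.54 Å at the product end of the path and C5-N9 measuring 1.47 Å.

We fix our terms before going on: the bond orders are of Wiberg's kind, in the IAO basis and the charges are IAO charges, at B3LYP-D3(BJ)/def2-SVP. How far have the bonds come? On the forming side we have C3-C1 with a bond order of 0.25 at the transition state and C5-N9 with a bond order of 0.54. Next on the board stand C3-C7 with a bond order of 1.59, C6-C5 with a bond order of 1.33 and C1-N9 with a bond order of 1.53. The bond joining the two double bonds of partner A comes in as C7-C6 with a bond order of 1.34. Put as progress, C3-C1 stands at 25% of its change in bond order, and C5-N9 stands at 53% of its change in bond order. The forecast that C3-C1 would lead does not hold: C5-N9 is both shorter and further along. On average the two forming bonds stand at 39% of their change in bond order. The blind forecast that the transition state would be central does not hold: the transition state is early.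

The frontier orbitals go up on the board next. The gap from the HOMO of partner A to the LUMO of partner B at B3LYP-D3(BJ)/def2-SVP, 6.5 eV, is larger than the gap from the HOMO of partner B to the LUMO of partner A at B3LYP-D3(BJ)/def2-SVP, 5.9 eV.

That leaves the energies, and we write our convention beside them: the setting, unless another is named: free energy (low modes after Grimme, 1 M), ωB97M-V/def2-TZVP//B3LYP-D3(BJ)/def2-SVP, the gas phase, with a barrier measured from the separated molecules. For the two ends of the step we note a reaction energy of -15.6 kcal/mol at ωB97M-V/def2-TZVP//B3LYP-D3(BJ)/def2-SVP in the gas phase, in free energy (low modes after Grimme, 1 M), between the separate, relaxed molecules of the two sides. For the climb to the saddle point the calculation arrives at a 40.4 kcal/mol barrier at ωB97M-V/def2-TZVP//B3LYP-D3(BJ)/def2-SVP in the gas phase, in free energy (low modes after Grimme, 1 M), above the separated molecules. The blind forecast of 36.0 kcal/mol for the barrier in free energy (low modes after Grimme, 1 M) above the separated molecules at ωB97M-V/def2-TZVP//B3LYP-D3(BJ)/def2-SVP in the gas phase was 4.4 kcal/mol too low.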